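The bonds that change can be read from `C[C:6](O)=[O:9].C[C:7]#[C:8]N>>C[C:7]1=[C:8](N)[C:6](C)(O)[O:9]1`. An acid carbonyl group and the triple bond of an amino-substituted alkyne join to an unsaturated ring of four atoms with one oxygen in it. C6-C8 forms and O9-C7 forms; in the drawing C6-O9 drops to a single bond and C8-C7 drops to a double bond. In the calculation, the reactant end of the path is one complex in which the two partners lie side by side.

Reactant end of the path, transition state, product end: in that order, the labelled atoms' IAO charges, at B3LYP-D3(BJ)/def2-SVP, in e: C6 0.54, 0.54, 0.42; O9 -0.45, -0.64, -0.43; C7 -0.12, 0.11, 0.14; C8 0.00, -0.04, -0.03. O9 is the carbonyl oxygen of the acid, which in the product is the ring oxygen between C6 and C7; of the three places it is at the transition state that O9 is most negative: by 0.19 e against the reactant end of the path, by 0.21 e against the product end. C7 is the alkyne carbon that carries the methyl group and that becomes bonded to O9; on the way to the transition state C7 has become more positive by 0.23 e: the largest such shift among the labelled atoms. Signs left aside, there is more charge on the labelled atoms at the transition state than at the reactant end of the path or at the product end.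

Bond by bond, the Wiberg order (IAO basis, at B3LYP-D3(BJ)/def2-SVP) at the reactant end of the path, the transition state, the product end: C6-C8 0.00, 0.46, 0.94; O9-C7 0.00, 0.23, 0.97; C6-O9 1.80, 1.24, 0.85; C8-C7 2.68, 1.96, 1.68. C6-C8 joins the carbonyl carbon of the acid to the alkyne carbon that bears the amino group, whereas O9-C7 joins the carbonyl oxygen to the methyl-bearing carbon, and of the bonds that form or break, C6-C8, which forms, has come furthest at the transition state, 49% of its change in bond order, and O9-C7, which forms, least, 23%. Reactant end of the path, transition state, product end: in that order, the sum of the Wiberg orders of the changing bonds that end at one atom: O9 (O9-C7 and C6-O9): 1.80, 1.47, 1.82, the transition state's the lowest of the three; C7 (O9-C7 and C8-C7): 2.68, 2.19, 2.65, the transition state's the lowest of the three. Where a labelled atom with two or more changing bonds is more negative at the transition state than at either end of the path, the sum of these bonds' orders is lowest at the transition state, by 0.10 or more against both ends, in 95 of every 100 such atoms in the steps computed for this set as this one was, neither lowest nor highest by that much in 5, and highest in 0; O9 belongs to the 95 with the lowest sum at the transition state. For the closing of the ring of four reacting atoms at the transition state, through C6, C8, C7 and O9, the computation arrives at a barrier in electronic energy above the separated molecules at ωB97M-V/def2-TZVP//B3LYP-D3(BJ)/def2-SVP in the gas phase that comes to 53.2 kcal/mol.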